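What is the barrier of this ring closure, and how many numbers can that one word stand for?

Let us go slowly and start with the drawing, `CO/[CH:8]=[CH:5]/CCC/[CH:1]=[CH:6]/[CH:2]=[CH:4]/F>>CO[C@H:8]1[C@@H:5]2CCC[C@H:1]2[CH:6]=[CH:2][C@H:4]1F`. A methoxy group sits on C8, a fluorine sits on C4, and a chain of three methylene groups links C5 to C1. As drawn, from left to right, this step is an intramolecular Diels-Alder reaction. C1-C5 and C4-C8 form. C6-C2 rises to a double bond, while C1-C6, C2-C4 and C5-C8 each drop to a single bond. The product holds a six-membered ring fused to a five-membered ring. The transition state on this path is the trans one, with a trans ring fusion.

Before any calculation, what might you guess from these structures? The forecaster reasoned that the methoxy group made its alkene electron-rich. It reasoned that the fluorine lowered the frontier orbitals of the diene somewhat, and it judged the polar match mild but favourable. The forecaster thought neither group was a strong activator, so the barrier should sit close to that of an unactivated case. The tether should ease the climb slightly through preorganization, and the trans approach should add a little by bending it. For the energy of the whole step, the forecaster argued that trading two pi bonds for two sigma bonds would release plenty of energy. It expected the fused rings and the trans fusion to give a little of that back.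

Now we need a convention, and it applies from here on: unless the sentence names something else, read every energy as electronic energy at ωB97M-V/def2-TZVP on geometries from B3LYP-D3(BJ)/def2-SVP in the gas phase and every barrier as measured from the reactant at its lowest located minimum. The calculation finds a 35.6 kcal/mol barrier in electronic energy above the reactant at its lowest located minimum at ωB97M-V/def2-TZVP//B3LYP-D3(BJ)/def2-SVP in the gas phase. On the height of the climb, the blind forecast of 24.0 kcal/mol for the barrier in electronic energy above the reactant at its lowest located minimum at ωB97M-V/def2-TZVP//B3LYP-D3(BJ)/def2-SVP in the gas phase proved 11.6 kcal/mol too low.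

Next comes the level of theory. Keeping the structures of the saddle point and of the minima on both sides as B3LYP-D3(BJ)/def2-SVP gave them, the barrier in electronic energy above the reactant at its lowest located minimum in the gas phase is 30.8 kcal/mol at B3LYP-D3(BJ)/def2-SVP, 36.8 kcal/mol at B3LYP/6-31G(d), 37.5 kcal/mol at ωB97X-D/def2-TZVP and 35.6 kcal/mol at ωB97M-V/def2-TZVP. Set against B3LYP-D3(BJ)/def2-SVP, B3LYP/6-31G(d)//B3LYP-D3(BJ)/def2-SVP raises the barrier, counted from the reactant at its lowest located minimum, by 6.0 kcal/mol; both barriers are in electronic energy in the gas phase. In the same way, set against B3LYP-D3(BJ)/def2-SVP, ωB97X-D/def2-TZVP//B3LYP-D3(BJ)/def2-SVP raises the barrier, counted from the reactant at its lowest located minimum, by 6.7 kcal/mol; both barriers are in electronic energy in the gas phase.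

Finally, let us see where the step leads. The path ends with a -28.9 kcal/mol reaction energy in electronic energy between the minima at the two ends of the path at ωB97M-V/def2-TZVP//B3LYP-D3(BJ)/def2-SVP in the gas phase. Next comes a -22.7 kcal/mol reaction energy in electronic energy between the minima at the two ends of the path at B3LYP-D3(BJ)/def2-SVP in the gas phase. Beside these stands a -31.6 kcal/mol reaction energy in electronic energy between the reactant and the product, each at its lowest located minimum at ωB97M-V/def2-TZVP//B3LYP-D3(BJ)/def2-SVP in the gas phase. The blind forecast of -33.0 kcal/mol for the reaction energy in electronic energy between the reactant and the product, each at its lowest located minimum at ωB97M-V/def2-TZVP//B3LYP-D3(BJ)/def2-SVP in the gas phase proved 1.4 kcal/mol too low, which counts as a hit.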